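The thiazol-2-yl member: `COC(=O)C[C:5]#[N+:8][S-:3].c1csc([CH:9]=[CH2:2])n1>>COC(=O)C[C:5]1=[N:8][S:3][CH2:2][C@@H:9]1c1nccs1`. The cyclopropyl member: `COC(=O)C[C:5]#[N+:8][S-:3].C1CC1[CH:9]=[CH2:2]>>COC(=O)C[C:5]1=[N:8][S:3][CH2:2][C@@H:9]1C1CC1`. The two reactions shown share their class: either one, taken from left to right as drawn, is a 1,3-dipolar cycloaddition of a nitrile sulfide to an alkene.

Both reactions have the same nitrile sulfide on the left-hand side, `COC(=O)C[C:5]#[N+:8][S-:3]`: C5 is triple-bonded to N8, which carries the positive formal charge and is bonded to S3, which carries the negative one, and a methylene group links C5 to the methyl ester. Beside it stands an alkene, `[CH2:2]=[CH:9]c1nccs1` in the thiazol-2-yl member and `[CH2:2]=[CH:9]C1CC1` in the cyclopropyl member, with a double bond between C9 and the terminal methylene carbon C2. The right-hand side of each reaction is one neutral molecule, `COC(=O)C[C:5]1=[N:8][S:3][CH2:2][C@@H:9]1c1nccs1` in the thiazol-2-yl member and `COC(=O)C[C:5]1=[N:8][S:3][CH2:2][C@@H:9]1C1CC1` in the cyclopropyl member. Each of these molecules contains a five-membered ring of three carbons, one nitrogen and one sulfur. In both reactions, two bonds are new on the right-hand side, C5-C9 and S3-C2, and they close the ring through C5, N8, S3, C2 and C9. C5-N8 drops from a triple to a double bond, and C9-C2 drops to a single bond. The one group that is changed is the substituent on C9: thiazol-2-yl in one member, cyclopropyl in the other. On the left-hand side it stands on C9, an alkene carbon bonded to C2. On the right-hand side it stands on the same atom, now a ring carbon bonded to both C2 and C5, so the group sits directly on an atom whose bonds change.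

Lower means more negative or less positive, and a lower member is named only where the two differ by more than 1.0 kcal/mol; reactants and products keep the structures optimised at B3LYP-D3(BJ)/def2-SVP, at whichever level their energy is computed; a reaction energy is, for both members, the difference between the separate, relaxed molecules of the two sides, left-hand side subtracted from right-hand side; only the level changes; the reaction energies stay electronic and in the gas phase. Taken at B3LYP-D3(BJ)/def2-SVP, the reaction energy is -45.4 kcal/mol in the thiazol-2-yl member's case and -47.7 kcal/mol in the cyclopropyl member's; the difference comes to 2.3 kcal/mol, and the lower value belongs to the cyclopropyl member. The thiazol-2-yl member's reaction energy at B3LYP-D3(BJ)/def2-TZVP amounts to -41.6 kcal/mol, the cyclopropyl member's to -43.8 kcal/mol; the cyclopropyl member's reaction energy is the lower of the two, by 2.2 kcal/mol. The cyclopropyl member's reaction energy less the thiazol-2-yl member's equals the energy of an exchange on paper, in which the cyclopropyl member's reaction runs forwards and the thiazol-2-yl member's backwards. The thiazol-2-yl member's reaction energy shifts by +3.8 kcal/mol between B3LYP-D3(BJ)/def2-SVP and B3LYP-D3(BJ)/def2-TZVP; the cyclopropyl member's shifts by +3.9 kcal/mol; with its sign, the difference is -2.3 kcal/mol before and -2.2 kcal/mol after the change, 0.1 kcal/mol apart. For 1,131 pairs from 621 reactions of the class, one reaction energy shifts by 3.6 kcal/mol and a pair's difference by 0.5 kcal/mol (median sizes); in eight pairs out of ten the difference changes by 1.1 kcal/mol at most; a lower member can be named at B3LYP-D3(BJ)/def2-SVP in 879 pairs: at B3LYP-D3(BJ)/def2-TZVP the same member is lower in 820, the other in none, and the call is too close in 59; this pair is part of that count. If the pair is a new one of this class, take the difference as it stands at B3LYP-D3(BJ)/def2-SVP and use that value at B3LYP-D3(BJ)/def2-TZVP: eight pairs out of ten stay within 1.1 kcal/mol; of the 879 ranked pairs the ranking survives in 820; one reaction energy alone shifts by 3.6 kcal/mol in the median, at least double the 0.5 kcal/mol of a difference; the accuracy of either level is not what these counts test. In this pair the difference changes by 0.1 kcal/mol, within the rule's 1.1 kcal/mol; and the cyclopropyl member keeps the lower reaction energy from B3LYP-D3(BJ)/def2-SVP to B3LYP-D3(BJ)/def2-TZVP.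

How often such an estimate holds was counted on some computed cases of the class; for further cases it may hold less often.

The reaction energies are better taken from ωB97M-V/def2-TZVP, which on the same geometries gives -53.7 kcal/mol for the thiazol-2-yl member and -54.8 kcal/mol for the cyclopropyl member.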